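Which bonds have to be made and broken in the step `COc1cccc(-c2cc[n:9][c:4]([N:3]=[N+:5]=[N-:2])c2)c1>>COc1cccc(-c2cc[n:9]3[c:4](c2)[n:3][n:5][n:2]3)c1`, and what stands at the reacting atoms on each side?

As drawn, from left to right, this step is an azide-tetrazole ring closure.

One bond has to be made, N9-N2, and none has to be broken. The reactant is a pyridine with N9 as its ring nitrogen, bonded to two ring carbons and carrying no substituent. C4 is one of these two carbons, and it bears the azide group, a chain of three nitrogens attached through N3, with N5 in the middle and N2 at the free end. As drawn, N5 carries a formal positive charge and N2 a formal negative charge. The ring carbon across from N9 bears a methoxyphenyl group, whose methoxy group stands meta to the link between the two rings.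

The product is a neutral fused bicycle, with no formal charges drawn: a five-membered tetrazole ring shares one edge with a six-membered pyridine ring, and the methoxyphenyl group is attached to the six-membered ring. The free end of the azide chain is now bonded to the ring nitrogen, and the new bond N9-N2 closes the tetrazole. N9 now has three bonds to ring atoms and stands at the fusion of the two rings, with C4 as its partner there. C4-N3, drawn single in the reactant, gains double-bond character in the tetrazole. N5-N2, drawn double in the azide group, is a bond of the tetrazole ring on the product side.

One set of geometries, optimised at B3LYP-D3(BJ)/def2-SVP, serves both levels; the comparison is of electronic energies in the gas phase; by reaction energy is meant the difference between the reactant and the product, each at its lowest located minimum.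

The reaction energy of this step is 1.1 kcal/mol at B3LYP-D3(BJ)/def2-SVP, -4.5 kcal/mol at ωB97M-V/def2-TZVP: a shift of -5.6 kcal/mol; the reaction energy's sign turns between the two levels.

In this class, with 401 steps counted, the median shift is -5.7 kcal/mol and eight of ten fall between -6.2 kcal/mol and -5.1 kcal/mol; this step, one of those counted, lies inside that span.

With a further step of this class in hand, the estimate of the reaction energy at ωB97M-V/def2-TZVP is the value at B3LYP-D3(BJ)/def2-SVP less 5.7 kcal/mol; 0.6 kcal/mol is the margin (how far that span reaches from its median); the margin is on the shift between the two levels alone, not on how accurate either level is.

Worked on this step, 1.1 kcal/mol less 5.7 kcal/mol makes -4.6 kcal/mol; the calculation at ωB97M-V/def2-TZVP has -4.5 kcal/mol, 0.1 kcal/mol away, inside the margin.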